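Look at the two molecules with me, and start with what you can read straight off the drawings. Here is the ring, `C[c:9]1o[c:2](C)[cH:3][cH:6]1`. It is a five-membered ring with one oxygen, and the two carbons next to that oxygen, C2 and C9, each carry a methyl group. C3 and C6 carry hydrogen. Here is its partner, `O=C(C(F)(F)F)[CH:8]=[CH2:7]`. Its carbon-carbon double bond runs between C8, which bears the trifluoroacetyl group, and C7, a methylene end.

What has to happen between them? You can see it in `C[c:9]1o[c:2](C)[cH:3][cH:6]1.O=C(C(F)(F)F)[CH:8]=[CH2:7]>>C[C@@:9]12O[C@@:2](C)([CH:3]=[CH:6]1)[C@@H:8](C(=O)C(F)(F)F)[CH2:7]2`. C9-C7 forms and C2-C8 forms, and the oxygen ends up bridging C2 and C9. The old bonds change with them: C7-C8 drops to a single bond, C9-C6 and C3-C2 drop to single bonds, and C6-C3 rises to a double bond.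

Where is the fork, then? Both paths make the same two bonds, and at the transition state of each the reacting atoms form a ring of six atoms. Each also has the s-cis shape at the carbonyl group on C8. The paths go by name. On the endo path the trifluoroacetyl group points towards the two inner carbons of the diene, and on the exo path it points away from them. The first leads to `C[C@]12C=C[C@](C)(O1)[C@@H](C(=O)C(F)(F)F)C2`, the second to `C[C@@]12C=C[C@@](C)(O1)[C@@H](C(=O)C(F)(F)F)C2`.

What would you guess from the drawings alone? From these structures one would expect two effects to compete. The forecaster reasoned that the endo approach would pay a penalty for bringing the fluorines close to the methyl group on C2. The forecaster thought that a dipolar and orbital attraction to the ring would partly cancel that penalty. The forecaster pictured the exo approach escaping the penalty and losing the attraction. The forecaster judged that the two transition states should lie very close and that the two barriers would come out about the same.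

The level is ωB97M-V/def2-TZVP//B3LYP-D3(BJ)/def2-SVP in the gas phase and the energies are given in electronic energy, unless something else is named; a barrier is counted from the separated molecules. The blind forecast that the two barriers would come out about the same does not hold: the barrier in electronic energy above the separated molecules at ωB97M-V/def2-TZVP//B3LYP-D3(BJ)/def2-SVP in the gas phase on the endo path, 9.4 kcal/mol, is lower than that on the exo path, 11.4 kcal/mol. On the size of the gap, the blind forecast of 0.5 kcal/mol for the gap between the two barriers in electronic energy above the separated molecules at ωB97M-V/def2-TZVP//B3LYP-D3(BJ)/def2-SVP in the gas phase came out 1.5 kcal/mol too small.

What goes on the board as the verdict? The barrier in electronic energy above the separated molecules at ωB97M-V/def2-TZVP//B3LYP-D3(BJ)/def2-SVP in the gas phase of the exo path lies 2.0 kcal/mol above that of the endo path, and the endo path is favoured over the exo path, of the paths computed.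

Now walk along each path to its transition state, and fix your yardstick as you go: the bond orders are of Wiberg's kind, in the IAO basis, at B3LYP-D3(BJ)/def2-SVP. Where on the path do the two saddle points stand? The transition state is early in both paths. How do the new bonds compare, path against path? The two paths are about the same in the mean share of their change in bond order that the two forming bonds have made, the share of its change in bond order that C9-C7 has made and the share of its change in bond order that C2-C8 has made, all at the transition state.

Where do you look for a difference, then? Take the two new bonds of each path in turn. On the endo side, at the endo transition state, C2-C8 is less advanced than C9-C7. Now the exo side: at the exo transition state, C9-C7 is further along than C2-C8. A single figure for each path puts those two bonds on one scale: the synchronicity at the exo transition state, 0.48, is larger than that at the endo transition state, 0.42.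

And the products at the close of each path? You have two bridged rings, told apart by the names endo and exo. The reaction energy in electronic energy between the separate, relaxed molecules of the two sides at ωB97M-V/def2-TZVP//B3LYP-D3(BJ)/def2-SVP in the gas phase on the endo path, -15.0 kcal/mol, and that on the exo path, -14.6 kcal/mol, are about the same.

You can hold a second pair of barriers beside the first: the barrier in electronic energy above the separated molecules at B3LYP-D3(BJ)/def2-SVP in the gas phase on the exo path, 6.1 kcal/mol, is higher than that on the endo path, 3.8 kcal/mol.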